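What sits at the reacting atoms of `CC(C)(F)[C:5]#[CH:8].C[S:1][OH:6]>>CC(C)(F)/[CH:5]=[CH:8]/[S@:1](C)=[O:6]`? In the alkyne, C8 is the terminal carbon and bears one hydrogen, while C5 bears a carbon that carries one fluorine and two methyl groups. In the sulfenic acid, S1 bears a methyl group and O6, and O6 bears H6.

As drawn, from left to right, this step is a syn addition of a sulfenic acid to an alkyne over five centres, giving the vinyl sulfoxide.

Which bonds change between these atoms? Two bonds form, C5-H6 and C8-S1, and one breaks, O6-H6. The triple bond C5-C8 becomes a double bond, and so does the single bond S1-O6.

What is new in the product? In `C[S@:1](=[O:6])/[CH:8]=[CH:5]/C(C)(C)F`, C5 and C8 each bear one hydrogen across the new double bond. O6 is now the sulfoxide oxygen on S1, and S1 is drawn as a stereocentre.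

Both barriers are electronic energies in the gas phase, counted from the separated molecules, on geometries from B3LYP-D3(BJ)/def2-SVP.

At B3LYP-D3(BJ)/def2-SVP this step's barrier is 6.2 kcal/mol, at B3LYP-D3(BJ)/def2-TZVP 7.9 kcal/mol: a move by +1.7 kcal/mol. Computed alike, 338 steps of its class show a median move of +1.7 kcal/mol; eight of ten moves range from +1.2 kcal/mol to +2.8 kcal/mol: this step lies inside that span. Take what B3LYP-D3(BJ)/def2-SVP gives for the barrier of a next step computed alike, add the class's median, and the result estimates the B3LYP-D3(BJ)/def2-TZVP barrier within an allowance of 1.1 kcal/mol: it held in eight of ten or more of these steps. Before anything is added, this step's two barriers stand 1.7 kcal/mol apart; once the median is added the distance is 0.0 kcal/mol (the sum: 7.9 kcal/mol): within the allowance. This step belongs to the 338 steps counted.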